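`Br[C:7]([CH:6]=[CH2:8])=[CH2:3].CN(C)C(=O)C[CH:9]=[O:1]`

Look at what sits where. Bromine stands on C7, flanked by C6 and the methylene end C3, and C6 carries the other methylene end, C8. On the other partner, the aldehyde carbon C9 is joined through one methylene to the dimethylamide group, and its oxygen is O1. Here is the step as drawn: `Br[C:7]([CH:6]=[CH2:8])=[CH2:3].CN(C)C(=O)C[CH:9]=[O:1]>>CN(C)C(=O)C[C@H:9]1[CH2:8][CH:6]=[C:7](Br)[CH2:3][O:1]1`.

As drawn, from left to right, this step is a hetero-Diels-Alder reaction of a diene with a heterodienophile.

What must change? Two bonds form, C8-C9 and C3-O1, and a six-membered ring closes. C6-C7 rises to a double bond. C8-C6 drops to a single bond, C7-C3 drops to a single bond, and C9-O1 drops to a single bond.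

How high should the barrier be? The forecaster reasoned that the amide group would lend only a mild pull to the aldehyde. The forecaster argued that this group would stay out of conjugation with the reacting carbonyl. The forecaster judged that the bromine would leave the diene neither strongly enriched nor strongly depleted. The forecaster concluded that the uncatalysed step would be sluggish.

And the energy balance? The forecaster reasoned that two pi bonds would be traded for two sigma bonds. The forecaster thought that one new bond would be a strong carbon-oxygen single bond. The forecaster expected the strong carbonyl pi bond to keep the net gain below that of an all-carbon partner. The forecaster still expected a clearly exothermic step.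

Now fix the terms of the count: unless the sentence names something else, read every energy as electronic energy at ωB97M-V/def2-TZVP on geometries from B3LYP-D3(BJ)/def2-SVP in the gas phase and every barrier as measured from the separated molecules. How high is the barrier, then? The calculation arrives at a 25.3 kcal/mol barrier at ωB97M-V/def2-TZVP//B3LYP-D3(BJ)/def2-SVP in the gas phase, in electronic energy, above the separated molecules. The blind forecast of 30.0 kcal/mol for the barrier in electronic energy above the separated molecules at ωB97M-V/def2-TZVP//B3LYP-D3(BJ)/def2-SVP in the gas phase was 4.7 kcal/mol too high.

But which energy do you mean when you say barrier? Bring in the zero-point energy and you get a 27.3 kcal/mol barrier at ωB97M-V/def2-TZVP//B3LYP-D3(BJ)/def2-SVP in the gas phase, in electronic energy with zero-point energy, above the separated molecules. Enthalpy comes next, with a 26.5 kcal/mol barrier at ωB97M-V/def2-TZVP//B3LYP-D3(BJ)/def2-SVP in the gas phase, in enthalpy, above the separated molecules.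

What is the free energy of activation? It is the height of the saddle point above the starting state that enters the rate constant. The calculation reports a 40.4 kcal/mol barrier at ωB97M-V/def2-TZVP//B3LYP-D3(BJ)/def2-SVP in the gas phase, in free energy (harmonic, 1 atm), above the separated molecules. Another treatment of the low modes brings a 41.6 kcal/mol barrier at ωB97M-V/def2-TZVP//B3LYP-D3(BJ)/def2-SVP in the gas phase, in free energy (low modes after Grimme, 1 atm), above the separated molecules. Changing the standard state leaves you with a 38.5 kcal/mol barrier at ωB97M-V/def2-TZVP//B3LYP-D3(BJ)/def2-SVP in the gas phase, in free energy (harmonic, 1 M), above the separated molecules. On the low-mode treatment the same change gives a 39.7 kcal/mol barrier at ωB97M-V/def2-TZVP//B3LYP-D3(BJ)/def2-SVP in the gas phase, in free energy (low modes after Grimme, 1 M), above the separated molecules.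

From where do you count? Every number up to now starts from the separated molecules. The two partners also form a complex, and from that minimum you count a 28.9 kcal/mol barrier at ωB97M-V/def2-TZVP//B3LYP-D3(BJ)/def2-SVP in the gas phase, in electronic energy, above the complex of the two partners. From the same minimum, the free energy shows a 33.4 kcal/mol barrier at ωB97M-V/def2-TZVP//B3LYP-D3(BJ)/def2-SVP in the gas phase, in free energy (harmonic, 1 atm), above the complex of the two partners. How far apart do the two zeros lie? Counted from the complex of the two partners the barrier in electronic energy at B3LYP-D3(BJ)/def2-SVP in the gas phase is 4.8 kcal/mol higher than counted from the separated molecules. The depth of the complex is no sharp number here: in a double-zeta basis close partners borrow each other's basis functions, and that lowers both the complex and the transition state by a few kcal/mol against the separated molecules.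

Where does the step lead? The path ends with a reaction energy of -23.3 kcal/mol at ωB97M-V/def2-TZVP//B3LYP-D3(BJ)/def2-SVP in the gas phase, in electronic energy, between the minima at the two ends of the path. The step shows a reaction energy of -21.9 kcal/mol at B3LYP-D3(BJ)/def2-SVP in the gas phase, in electronic energy, between the minima at the two ends of the path. The calculation finds a reaction energy of -29.5 kcal/mol at ωB97M-V/def2-TZVP//B3LYP-D3(BJ)/def2-SVP in the gas phase, in electronic energy, between the separate, relaxed molecules of the two sides. The blind forecast of -17.0 kcal/mol for the reaction energy in electronic energy between the separate, relaxed molecules of the two sides at ωB97M-V/def2-TZVP//B3LYP-D3(BJ)/def2-SVP in the gas phase was 12.5 kcal/mol too high.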